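In `CC/[C:7]([CH3:1])=[CH:3]/[C:5](C)=[O:2]>>CC[C:7](=[CH2:1])/[CH:3]=[C:5](/C)[OH:2]`, H1-O2 is the bond to be made and H1-C1 the bond to be broken. As drawn, from left to right, this step is a [1,5] sigmatropic shift of hydrogen from a methyl group, cis to the carbonyl group, to the oxygen of an enone or enal, giving a dienol.

What is the reactant? It is an enone. C3 carries one hydrogen and is double-bonded to C7. C5 is the carbonyl carbon, joined to C3, to O2 and to a methyl group. C7 bears an ethyl group and the methyl group C1, which holds H1.

What is the product? It is a dienol, with the former H1 on O2, a hydroxyl group on C5, and a methylene end, C1, on C7.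

What becomes of the chain from C1 to O2? C1-C7 rises to a double bond, C7-C3 drops to a single bond, C3-C5 rises to a double bond, and C5-O2 drops to a single bond.

The energies are electronic, in the gas phase; the geometries come from B3LYP-D3(BJ)/def2-SVP and stay the same at both levels; a reaction energy is the difference between the reactant and the product, each at its lowest located minimum.

This step's reaction energy reads 9.5 kcal/mol at M06-2X/def2-TZVP and 11.1 kcal/mol at ωB97M-V/def2-TZVP, a shift of +1.6 kcal/mol.

In this class, with 153 steps counted, shifts run from +1.5 kcal/mol to +2.0 kcal/mol in eight cases of ten, with a median of +1.8 kcal/mol; among those counted, this step lies inside that span.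

For a further step in this class, add 1.8 kcal/mol to its reaction energy at M06-2X/def2-TZVP to estimate the one at ωB97M-V/def2-TZVP, allowing 0.3 kcal/mol, that span's farthest reach from its median; the margin is on the shift between the two levels alone, not on how accurate either level is.

On this step: 9.5 kcal/mol plus 1.8 kcal/mol gives 11.3 kcal/mol; the value computed at ωB97M-V/def2-TZVP is 11.1 kcal/mol, a gap of 0.2 kcal/mol, inside the margin.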